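When `N#Cc1ccc(N=[N+]=[N-])cc1` adds to `C#Cc1cccs1`, which of the two possible orientations has the lower barrier, and how do the two transition states compare?

The answer starts from the groups on the reacting atoms. In `N#Cc1ccc([N:7]=[N+:8]=[N-:5])cc1` the azide chain runs N7, N8, N5. N7 carries a benzene ring with a cyano group para to it, N8 bears the formal positive charge, and N5 is the terminal nitrogen, with the formal negative charge and no group. In `c1csc([C:9]#[CH:2])c1` the triple bond joins C9 and C2. C9 carries a thiophene ring, attached through the ring carbon next to sulfur, and C2 carries a hydrogen.

Two bonds form on either path, and the paths differ in the partners. The path named substituted carbon at terminal nitrogen is `N#Cc1ccc([N:7]=[N+:8]=[N-:5])cc1.c1csc([C:9]#[CH:2])c1>>N#Cc1ccc(-[n:7]2[n:8][n:5][c:9](-c3cccs3)[cH:2]2)cc1`. Here N7-C2 forms and N5-C9 forms, and the thiophene ring stands on the carbon bound to N5. The path named substituted carbon at substituted nitrogen is `N#Cc1ccc([N:7]=[N+:8]=[N-:5])cc1.c1csc([C:9]#[CH:2])c1>>N#Cc1ccc(-[n:7]2[n:8][n:5][cH:2][c:9]2-c2cccs2)cc1`. Here N7-C9 forms and N5-C2 forms, and the thiophene ring stands on the carbon bound to N7. Each product is a five-membered ring of three nitrogens and two carbons. In the product of the substituted carbon at substituted nitrogen path the benzene and thiophene rings stand on neighbouring ring atoms, while in the other product C2 lies between N7 and C9.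

The forecaster reasoned that the cyano-bearing ring would lower the accepting orbital of the azide and that the thiophene ring would raise the donating orbital of the alkyne. The forecaster expected that the alkyne would donate into the azide. It reasoned that the donating orbital would be larger at C2 and, mistakenly, that the accepting orbital would be larger at N7, whereas in an azide it is larger at the terminal nitrogen, N5. On that mistaken premise, the forecaster reasoned that matching the large ends would pair N7 with C2 and N5 with C9. The forecaster argued that the two rings would have to twist past each other on the other path. The forecaster expected that the substituted carbon at terminal nitrogen path would have the lower barrier and that a gap would separate the two paths.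

Energies are given in electronic energy at ωB97M-V/def2-TZVP//B3LYP-D3(BJ)/def2-SVP in the gas phase and a barrier is counted from the separated molecules, unless something else is named. On the order of the two barriers, the blind forecast that the substituted carbon at terminal nitrogen path would have the lower barrier does not hold: the barrier in electronic energy above the separated molecules at ωB97M-V/def2-TZVP//B3LYP-D3(BJ)/def2-SVP in the gas phase on the substituted carbon at substituted nitrogen path, 18.2 kcal/mol, is lower than that on the substituted carbon at terminal nitrogen path, 19.9 kcal/mol. As for the size of the gap, the blind forecast of 1.5 kcal/mol for the gap by which the substituted carbon at terminal nitrogen path would lie below the other, both barriers taken in electronic energy above the separated molecules at ωB97M-V/def2-TZVP//B3LYP-D3(BJ)/def2-SVP in the gas phase, came out 3.2 kcal/mol too large.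

Setting the two paths side by side, the substituted carbon at substituted nitrogen path is favoured over the substituted carbon at terminal nitrogen path, of the paths computed, and the barrier in electronic energy above the separated molecules at ωB97M-V/def2-TZVP//B3LYP-D3(BJ)/def2-SVP in the gas phase of the substituted carbon at terminal nitrogen path lies 1.7 kcal/mol above that of the substituted carbon at substituted nitrogen path.

Turning to the saddle points, the charges are IAO charges and the bond orders are of Wiberg's kind, in the IAO basis, at B3LYP-D3(BJ)/def2-SVP. The transition state is early in both paths, and the two paths are about the same in the mean share of their change in bond order that the two forming bonds have made and the charge on N5, all at the transition state. The balance between the two forming bonds is the next question, and here the synchronicity at the transition state of the substituted carbon at terminal nitrogen path, 0.99, is larger than that at the transition state of the substituted carbon at substituted nitrogen path, 0.73. For the pair on the one path, N7-C2 and N5-C9 are about equally far along at the transition state of the substituted carbon at terminal nitrogen path.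

At the nitrogen that bears the benzene ring, the charge on N7 at the transition state of the substituted carbon at terminal nitrogen path, -0.17 e, is more positive than that at the transition state of the substituted carbon at substituted nitrogen path, -0.20 e. The two alkyne carbons show C2 with a charge of -0.18 e at the transition state of the substituted carbon at terminal nitrogen path and C9 with a charge of -0.04 e. Their counterparts are C2 with a charge of -0.19 e at the transition state of the substituted carbon at substituted nitrogen path and C9 with a charge of 0.00 e.

The products come next: the reaction energy in electronic energy between the separate, relaxed molecules of the two sides at ωB97M-V/def2-TZVP//B3LYP-D3(BJ)/def2-SVP in the gas phase on the substituted carbon at substituted nitrogen path, -69.6 kcal/mol, is higher than that on the substituted carbon at terminal nitrogen path, -70.8 kcal/mol. A second pair of barriers stands beside the first: the barrier in electronic energy above the separated molecules at B3LYP-D3(BJ)/def2-SVP in the gas phase on the substituted carbon at substituted nitrogen path, 11.1 kcal/mol, is lower than that on the substituted carbon at terminal nitrogen path, 13.9 kcal/mol.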